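`c1ccc(O/[CH:2]=[CH:7]/[O:4][CH2:1][C:5]#[CH:6])cc1>>c1ccc(O[C@@H:2]([CH:6]=[C:5]=[CH2:1])[CH:7]=[O:4])cc1`

`CCC(=O)/[CH:2]=[CH:7]/[O:4][CH2:1][C:5]#[CH:6]>>CCC(=O)[C@@H:2]([CH:6]=[C:5]=[CH2:1])[CH:7]=[O:4]`

The pair shown is made of two reactions of a single class: from left to right as drawn, a propargyl Claisen-type [3,3]-sigmatropic rearrangement to an allene each time.

Both members share one chain: C2 is doubly bonded to C7, C7 is joined to O4, O4 to the methylene carbon C1, and C1 to C5, which is triply bonded to the end carbon C6. On the left-hand side, the phenoxy member and the propanoyl member are each an alkene with a propargyl oxygen on C7 and one other group on C2. On the right-hand side, each is an aldehyde: C7 is the aldehyde carbon, O4 is its oxygen, and C2 carries the allene through C6, with C1 as the methylene end. In both reactions, C2-C6 forms and O4-C1 breaks. C7-O4 rises to a double bond, and C2-C7 drops to a single bond. C1-C5 rises to a double bond, and C5-C6 goes from triple to double. The one group that is changed stands on C2: a phenoxy group, bound through its oxygen, in the phenoxy member, and a propanoyl group, bound through its carbonyl carbon, in the propanoyl member. On both sides of each reaction, it sits directly on C2, an atom whose bonds change.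

The same structures, those optimised at B3LYP-D3(BJ)/def2-SVP, are used at both levels; both reaction energies are defined alike: the difference between the reactant and the product, each at its lowest located minimum, with the left-hand side subtracted; neither the kind of energy nor the medium changes: each number is an electronic reaction energy in the gas phase; lower means further towards the negative; at 1.0 kcal/mol or less apart, two reaction energies are too close to call.

At M06-2X/def2-TZVP the reaction energy of the phenoxy member is -21.3 kcal/mol and that of the propanoyl member -13.4 kcal/mol; the two differ by 7.9 kcal/mol, with the phenoxy member the lower.

The phenoxy member has a reaction energy of -24.5 kcal/mol at ωB97M-V/def2-TZVP, the propanoyl member one of -16.7 kcal/mol; the two differ by 7.8 kcal/mol, with the phenoxy member the lower.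

On paper, the propanoyl member's reaction forwards and the phenoxy member's backwards add up to an exchange, whose energy is the propanoyl member's reaction energy less the phenoxy member's.

The shifts from M06-2X/def2-TZVP to ωB97M-V/def2-TZVP are -3.2 kcal/mol (the phenoxy member) and -3.3 kcal/mol (the propanoyl member): the difference goes from +7.9 kcal/mol to +7.8 kcal/mol, a change of 0.1 kcal/mol.

In this class, where 79 pairs of 54 reactions are counted, by size, reaction energies shift by 3.3 kcal/mol in the median and differences change by 0.3 kcal/mol; eight in ten differences change by no more than 0.5 kcal/mol; ranking is possible at M06-2X/def2-TZVP for 70 pairs: at ωB97M-V/def2-TZVP the ranking comes out the same in 69, opposite in none, too close to call in 1; that count includes this pair.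

For one more pair from the class, take the difference at ωB97M-V/def2-TZVP to be its value at M06-2X/def2-TZVP: within 0.5 kcal/mol of that value eight times out of ten; the ranking is kept in 69 of 70 ranked pairs; for a single reaction energy the median shift is 3.3 kcal/mol, two times the difference's 0.3 kcal/mol or more; the 0.5 kcal/mol reflects how the differences scatter, not how accurate either level is.

The rule, applied to this pair, misses by 0.1 kcal/mol, within the 0.5 kcal/mol allowed; the ranking is the same both times: the phenoxy member lies lower at M06-2X/def2-TZVP and at ωB97M-V/def2-TZVP.

How often such an estimate holds was counted on some computed cases of the class; for further cases it may hold less often.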